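Start with what you can read off the drawing, the groups on and next to the reacting atoms: `[CH:9]#[N+:3][NH-:2].C/[CH:5]=[CH:1]\C#N>>C[C@H:5]1[CH:9]=[N:3][NH:2][C@H:1]1C#N`.

As drawn, from left to right, this step is a 1,3-dipolar cycloaddition of a nitrile imine to an alkene.

What does the left-hand molecule carry? It is a chain of three heavy atoms: C9, N3 and N2. C9 bears one hydrogen and is joined to N3 by a triple bond. N3 bears the formal positive charge and no hydrogen. N2, at the other end, bears the formal negative charge and one hydrogen. Hydrogen is the only substituent on either end of the chain.

And the alkene? Its double bond joins C5 and C1. C5 bears a methyl group and one hydrogen. C1 bears a cyano group and one hydrogen. The double bond is drawn cis, with the methyl group and the cyano group on the same side.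

Which bonds change? Two new bonds form, C9-C5 and N2-C1. Each joins one end of the chain to one carbon of the alkene. C9 bonds to the carbon with the methyl group, and N2 bonds to the carbon with the cyano group. C5-C1 drops to a single bond. C9-N3 drops to a double bond. The triple bond of the cyano group is drawn the same on both sides.

What do the reacting atoms look like at the saddle point? There, C9, N3, N2, C1 and C5 form a ring of five atoms.

And what is new in the product? It has a ring of five atoms, and both formal charges are gone. C5 now bears the methyl group, C1 bears the cyano group, and each of these two carbons is drawn as a stereocentre. N2 bears its hydrogen as a ring member.

Both barriers count from the separated molecules, at B3LYP-D3(BJ)/def2-SVP, with geometries and harmonic frequencies of that level, as ideal gases at 298.15 K and 1 atm each; in this class two molecules meet at the saddle point.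

A Gibbs free energy of activation adds to the electronic barrier the changes in zero-point energy, thermal enthalpy and, times minus the temperature, entropy.

In electronic energy 2.6 kcal/mol, in free energy 15.7 kcal/mol: this reaction's correction comes to +13.1 kcal/mol.

By itself the entropy term is +12.4 kcal/mol: two molecules that moved freely are one unit at the saddle point, and that motion is now vibration.

Four in five of 176 counted reactions of the class show a correction from +12.5 kcal/mol to +14.3 kcal/mol, median +13.2 kcal/mol; here it lies inside that range.

Among these reactions a correction of +13.2 kcal/mol brought the electronic barrier to the one in free energy, within a margin of 1.1 kcal/mol, in at least four cases in five.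

2.6 kcal/mol plus 13.2 kcal/mol makes 15.8 kcal/mol; computed: 15.7 kcal/mol; the gap, 0.1 kcal/mol, lies inside the margin.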